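In `C[C:9](=[C:5]=[O:7])[NH:2][CH2:3][CH2:1]O` the carbon C9 bears a methyl group, the cumulated unit C9-C5-O7 and the nitrogen N2. N2 carries one hydrogen and the methylene C3, and C3 is joined to a second methylene, C1, which holds the hydroxyl group. In the product `C/[C:9](=[C:5](\[O-:7])[CH2:1]O)[NH+:2]=[CH2:3]` the hydroxymethyl carbon C1 sits on C5, so C1-C5 forms. The link C1-C3 breaks, which leaves C3 as a terminal methylene on nitrogen. C3-N2 rises to a double bond and N2 takes a formal positive charge. C5-O7 drops to a single bond and O7 takes the formal negative charge. The step is thus the migration of a hydroxymethyl group from C3 to C5 within one molecule, with charge separation as drawn in the product.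

The saddle point and the minima on both sides were optimised at B3LYP-D3(BJ)/def2-SVP; every other level enters as a single point on those structures. How high is the barrier of this carbon shift, and what does each of the other levels give for it? What is the reaction energy between neutral reactant and charge-separated product? For the energies, the level is B3LYP-D3(BJ)/def2-SVP in the gas phase and the energies are given in electronic energy, unless something else is named; a barrier is counted from the minimum at the reactant end of the path.

Across the four levels, the barrier in electronic energy above the minimum at the reactant end of the path in the gas phase, always with the saddle point and the minima on both sides as optimised at B3LYP-D3(BJ)/def2-SVP, comes to 52.0 kcal/mol at B3LYP-D3(BJ)/def2-SVP, 53.3 kcal/mol at B3LYP/def2-SVP, 57.0 kcal/mol at M06-2X/def2-TZVP and 57.2 kcal/mol at ωB97M-V/def2-TZVP.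

The reaction energies are taken in the same order of levels. The geometry's own level yields a reaction energy of 5.9 kcal/mol in electronic energy between the minima at the two ends of the path at B3LYP-D3(BJ)/def2-SVP in the gas phase. Leaving out the dispersion term gives a reaction energy of 6.2 kcal/mol in electronic energy between the minima at the two ends of the path at B3LYP/def2-SVP//B3LYP-D3(BJ)/def2-SVP in the gas phase. Next comes a reaction energy of 12.1 kcal/mol in electronic energy between the minima at the two ends of the path at M06-2X/def2-TZVP//B3LYP-D3(BJ)/def2-SVP in the gas phase. The fourth value is a reaction energy of 13.9 kcal/mol in electronic energy between the minima at the two ends of the path at ωB97M-V/def2-TZVP//B3LYP-D3(BJ)/def2-SVP in the gas phase.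

Now the shifts of the barrier. For the dispersion term, at B3LYP-D3(BJ)/def2-SVP, in electronic energy, the D3(BJ) dispersion term lowers the barrier, counted from the minimum at the reactant end of the path, by 1.3 kcal/mol. Set against B3LYP-D3(BJ)/def2-SVP, M06-2X/def2-TZVP//B3LYP-D3(BJ)/def2-SVP raises the barrier, counted from the minimum at the reactant end of the path, by 5.0 kcal/mol, both in electronic energy in the gas phase. Set against B3LYP-D3(BJ)/def2-SVP, ωB97M-V/def2-TZVP//B3LYP-D3(BJ)/def2-SVP raises the barrier, counted from the minimum at the reactant end of the path, by 5.2 kcal/mol, both in electronic energy in the gas phase.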